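`O=S(=O)(c1ccccc1)[CH:7]=[N+:3]=[N-:6].CO[C:8]#[CH:5]`

The ring of atoms in which the bonds change runs from C7 through N3, N6, C5 and C8 and back to C7, in the reaction `O=S(=O)(c1ccccc1)[CH:7]=[N+:3]=[N-:6].CO[C:8]#[CH:5]>>CO[C:8]1=[CH:5][N:6]=[N:3][C@H:7]1S(=O)(=O)c1ccccc1`.

The step drawn here, read from left to right, is a 1,3-dipolar cycloaddition of a diazo compound to an alkyne.

What are the two molecules on the left? The diazo compound `[N-:6]=[N+:3]=[CH:7]S(=O)(=O)c1ccccc1` has its carbon, C7, bearing one hydrogen and a phenylsulfonyl group. C7 is doubly bonded to N3, which carries the formal positive charge, and the terminal nitrogen N6 carries the formal negative charge. The alkyne `[CH:5]#[C:8]OC` has a triple bond between C8 and C5. C8 bears a methoxy group through its oxygen, and C5 bears a hydrogen.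

What stands on the right? The product `COC1=CN=N[C@H]1S(=O)(=O)c1ccccc1` is a single molecule with no formal charges, built on a five-membered ring that holds two adjacent nitrogen atoms.

Which bonds are new? Two bonds form. C7-C8 joins the carbon bearing the sulfonyl group to the carbon bearing the methoxy group. N6-C5 joins the terminal nitrogen to the carbon bearing the hydrogen.

Which bonds are gone? No connection between two atoms breaks outright, but two multiple bonds lose a part of their drawn order. C7-N3 drops to a single bond, and C8-C5 drops to a double bond.

What does the drawing show at the reacting atoms on the right? C7 has only single bonds and is drawn as a stereocentre with a defined configuration. The methoxy group now stands on a ring carbon, C8, of the C8-C5 double bond.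

The class is one in which two molecules become one; everything here is at B3LYP-D3(BJ)/def2-SVP in the gas phase, the geometries and harmonic frequencies too; both reaction energies are taken between the separate, relaxed molecules of the two sides, the reactant side's energy being taken off the product side's.

The correction of this step is +4.9 kcal/mol: its reaction energy is -65.1 kcal/mol in electronic energy and -60.2 kcal/mol with zero-point energy.

The correction is a change in zero-point energy, the energy that every vibration keeps even at absolute zero: one molecule made from two has more vibrations than the two had together.

Class aside, over 22,029 computed steps in which two molecules become one, none larger than 28 non-hydrogen atoms, the middle one of the corrections is +4.5 kcal/mol; four in five stay between +3.4 kcal/mol and +5.6 kcal/mol; where no class is known, add 4.5 kcal/mol to the electronic reaction energy and keep a margin of 1.1 kcal/mol. That count is mostly of cycloadditions, though, and a whole class of any kind can lie outside its margin.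

+4.5 kcal/mol is the median correction of 479 counted steps of this one class; four in five of them lie from +3.7 kcal/mol to +5.4 kcal/mol; this step's own correction lies inside that range.

With the class known, add 4.5 kcal/mol to a further step's electronic reaction energy to get the one with zero-point energy, with a margin of 0.9 kcal/mol (how far that range reaches from its median); the margins told here describe the correction's spread, not the reaction energy's accuracy.

Worked on this step, the rule by the count of molecules gives -60.6 kcal/mol; computed: -60.2 kcal/mol; 0.4 kcal/mol apart, inside the count's margin of 1.1 kcal/mol.

The class's rule, worked likewise: -65.1 kcal/mol plus 4.5 kcal/mol gives -60.6 kcal/mol, 0.4 kcal/mol from the computed -60.2 kcal/mol, inside the class's margin of 0.9 kcal/mol; of the two rules neither lands nearer.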